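A: The forecaster could see the two drawn structures, the list of bonds that change, the method and the medium. No energy, no length and no bond order was on view. The step is `C=[C:5](C)[C:3](C(C)C)([OH:2])[CH:7]=[O:1]>>C=[C:5](C)[CH:7]([OH:1])[C:3](C(C)C)=[O:2]`.

B: Read it off for me.

A: In the reactant `C=[C:5](C)[C:3]([OH:2])([CH:7]=[O:1])C(C)C`, C3 bears the hydroxyl group, the isopropyl group, the aldehyde carbon C7 and the alkene carbon C5. In the product `C=[C:5](C)[CH:7]([OH:1])[C:3](=[O:2])C(C)C`, C5 is bonded to C7, and the former H2 is bonded to O1. So C3-C5 breaks and C7-C5 forms, O2-H2 breaks and O1-H2 forms. C7-O1 drops to a single bond, and C3-O2 rises to a double bond.

B: What did the forecaster make of the barrier?

A: The forecaster reasoned that an uncatalysed shift of this kind should be costly, because the migrating carbon would have to be bonded to two centres at once. It thought that passing the proton between the two oxygens would add to the cost. It expected some relief from the migrating alkene carbon, since its pi system could spread the positive character building up at the bridging carbon.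

B: And the place of the transition state?

A: The forecaster argued that turning an aldehyde into a ketone should leave the product below the reactant, so the transition state should not be late. It concluded that the transition state would be central. It expected the breaking carbon-carbon bond to be the shorter of the two, because the group would be moving toward an electrophilic carbonyl carbon.

B: Now the saddle point. What are the distances?

A: The calculation gives C3-C5 at 2.13 Å and O2-H2 at 1.04 Å and C7-C5 at 1.88 Å and O1-H2 at 1.60 Å at the transition state.

B: How far has each bond changed there?

A: A word on the measure: the bond orders are of Wiberg's kind, in the IAO basis and the charges are IAO charges, at B3LYP-D3(BJ)/def2-SVP on the data set's geometries. On the two carbon-carbon bonds: C3-C5 has made 67% of its change in bond order at the transition state, and C7-C5 has made 50% of its change in bond order. On the two bonds to H2: O2-H2 has made 22% of its change in bond order, and O1-H2 has made 21% of its change in bond order.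

B: And over all four?

A: In the calculation, the four forming and breaking bonds have made 40% of their change in bond order on average.

B: What of the two carbon-oxygen bonds?

A: The calculation gives a bond order of 1.39 for C7-O1 and a bond order of 1.29 for C3-O2.

B: Then the energies. What is the convention?

A: For all that comes next, barriers are counted from the reactant as the data set optimised it on its own; unless something else is named they are given in electronic energy, in the gas phase, at B3LYP-D3/TZVP. The saddle point and the energies, at B3LYP-D3/TZVP, come from the RGD1 data set, which assigned the saddle point to this reaction with a trained classifier and reports no path followed from it at a DFT level; ours, on the data set's geometries, are the bond orders and charges, at B3LYP-D3(BJ)/def2-SVP. The data set lists this step in the opposite direction: the side told here as the reactant is the one that it lists as the product, and the barrier told here is counted from the data set's own energies of the saddle point and of that side.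

B: How high is the climb?

A: The calculation gives a 40.8 kcal/mol barrier in electronic energy at B3LYP-D3/TZVP in the gas phase (above the reactant as the data set optimised it on its own).

B: And the two sides against each other?

A: The calculation gives a -8.7 kcal/mol reaction energy in electronic energy at B3LYP-D3/TZVP in the gas phase (between the molecules of the two sides, each as the data set optimised it on its own). For the way back it gives a reverse barrier of 49.5 kcal/mol in electronic energy at B3LYP-D3/TZVP in the gas phase (above the product as the data set optimised it on its own).

B: Take the items one at a time. The barrier?

A: On the barrier: the blind forecast of 32.0 kcal/mol for the barrier in electronic energy at B3LYP-D3/TZVP in the gas phase (above the reactant as the data set optimised it on its own) came out 8.8 kcal/mol too low.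

B: The place of the transition state?

A: On that item: the blind forecast that the transition state would be central holds: this is a central transition state.

B: The breaking bond?

A: On C3-C5: the blind forecast of 1.95 Å for C3-C5 at the transition state came out 0.18 Å too short.

B: And the forming one?

A: On C7-C5: the forecast of 2.10 Å for C7-C5 came out 0.22 Å too long.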